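Notes to self on this one. The forecaster could see only the structures, the bonds that change, the level, the medium and what was asked, and it could see no number from the calculation. So I keep its reasoning apart from what came back.

The step as drawn: `O=[C:4]1[CH2:9][C@@:7](c2cc(F)cc(F)c2)(C(F)(F)F)[O:1]1>>O=[C:4]=[CH2:9].Fc1cc(F)cc([C:7](C(F)(F)F)=[O:1])c1`.

As drawn, from left to right, this step is a [2+2] cycloreversion of a beta-lactone to a ketene and a carbonyl compound.

The reactant `O=[C:4]1[CH2:9][C@@:7](c2cc(F)cc(F)c2)(C(F)(F)F)[O:1]1` is a four-membered ring. Its ring atoms are the carbonyl carbon C4, the methylene carbon C9, the quaternary carbon C7 and the ring oxygen O1. C7 bears a trifluoromethyl group and a difluorophenyl ring. The fragments are the ketene `[CH2:9]=[C:4]=O` and the ketone `[O:1]=[C:7](c1cc(F)cc(F)c1)C(F)(F)F`. C9-C7 and O1-C4 break in the same step. C9-C4 rises to a double bond, and C7-O1 rises to a double bond.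

The forecaster reasoned that the step must pay for two ring bonds against two new pi bonds. It reasoned that the ketene is a high-energy cumulene, and it thought that this would keep the barrier up. The forecaster expected the trifluoromethyl group and the difluorophenyl ring to lower the barrier somewhat by stabilising the developing alkoxide character. For the geometry, the forecaster expected both breaking bonds to be stretched clearly past ordinary bonding distance. It expected C9-C7 to be the longer of the two because the carbon-carbon bond must travel farther from its equilibrium length. The forecaster pictured a transition state roughly midway along the path, and it concluded that the transition state would be central.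

Now the calculation, in the order I want to remember it. The optimised transition state has a single imaginary frequency of 566i cm-1. The path has a single stage.

Start with the carbon-carbon ring bond, where the optimised structures have C9-C7 measuring 1.55 Å at the reactant end of the path and C9-C7 measuring 2.12 Å at the transition state. The forecast of 2.15 Å for C9-C7 was 0.03 Å too long, which counts as a hit.

The carbon-oxygen ring bond comes next, with O1-C4 measuring 1.38 Å at the reactant end of the path and O1-C4 measuring 1.92 Å at the transition state. The forecast of 2.05 Å for O1-C4 was 0.13 Å too long, which counts as a hit.

The motion over the saddle point is worth a line of its own. C9-C7 makes up 42% of the stretching of the two breaking bonds in the imaginary mode, and O1-C4 makes up 58% of the stretching of the two breaking bonds in the imaginary mode.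

How far have the bonds come? Bond orders are Wiberg bond orders in the IAO basis and charges are IAO charges, at B3LYP-D3(BJ)/def2-SVP. The two breaking bonds stand at a bond order of 0.39 for C9-C7 at the transition state and a bond order of 0.34 for O1-C4. On the other side of the ledger stand a bond order of 1.33 for C9-C4 and a bond order of 1.35 for C7-O1. C9-C7 has made 60% of its change in bond order, and O1-C4 has made 67% of its change in bond order. The two breaking bonds have made 63% of their change in bond order on average, and the calculation adds a synchronicity of 0.95 at the transition state. The blind forecast that the transition state would be central does not hold: the transition state is late.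

Charges around the ring, each atom at both points. The methylene carbon carries -0.33 e on C9 at the reactant end of the path and -0.43 e on C9 at the transition state. The carbonyl carbon of the ring carries 0.54 e on C4 at the reactant end of the path and 0.50 e on C4 at the transition state. The quaternary carbon carries 0.18 e on C7 at the reactant end of the path and 0.29 e on C7 at the transition state. The ring oxygen carries -0.36 e on O1 at the reactant end of the path and -0.48 e on O1 at the transition state.

That leaves the energies. Energies are given in free energy (harmonic, 1 atm) at ωB97M-V/def2-TZVP//B3LYP-D3(BJ)/def2-SVP in the gas phase, unless something else is named, and a barrier is counted from the minimum at the reactant end of the path. Between the two ends, the calculation has a reaction energy of 20.9 kcal/mol in free energy (harmonic, 1 atm) between the minima at the two ends of the path at ωB97M-V/def2-TZVP//B3LYP-D3(BJ)/def2-SVP in the gas phase.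

A side check on the surroundings comes before the climb itself. Going from the gas phase to the SMD (solvation model based on density) continuum model of toluene at B3LYP-D3(BJ)/def2-SVP, in electronic energy, raises the barrier, counted from the reactant at its lowest located minimum, by 1.3 kcal/mol. Going from the gas phase to the SMD (solvation model based on density) continuum model of acetonitrile at B3LYP-D3(BJ)/def2-SVP, in electronic energy, raises the barrier, counted from the reactant at its lowest located minimum, by 2.5 kcal/mol.

Now the climb. With the saddle point and the minima on both sides kept as optimised at B3LYP-D3(BJ)/def2-SVP, the barrier in free energy (harmonic, 1 atm) above the minimum at the reactant end of the path in the gas phase comes to 50.0 kcal/mol at B3LYP-D3(BJ)/def2-SVP, 56.1 kcal/mol at PBE0-D3(BJ)/def2-SVP, 59.0 kcal/mol at ωB97X-D/def2-SVP, 56.1 kcal/mol at ωB97X-D/def2-TZVP and 54.5 kcal/mol at ωB97M-V/def2-TZVP. The blind forecast of 38.0 kcal/mol for the barrier in free energy (harmonic, 1 atm) above the minimum at the reactant end of the path at ωB97M-V/def2-TZVP//B3LYP-D3(BJ)/def2-SVP in the gas phase was 16.5 kcal/mol too low.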